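`CC(=O)N(C)[C:6]1=[C:7](C#N)[C@H:3]2O[C@@H:8]1[CH:9]=[CH:2]2>>CC(=O)N(C)[C:6]#[C:7]C#N.o1[cH:3][cH:2][cH:9][cH:8]1`

`COc1ccccc1[C:6]1=[C:7](C#N)[C@H:3]2O[C@@H:8]1[CH:9]=[CH:2]2>>COc1ccccc1[C:6]#[C:7]C#N.o1[cH:3][cH:2][cH:9][cH:8]1`

The two reactions shown share their class: either one, taken from left to right as drawn, is a retro-Diels-Alder loss of an alkyne from a 7-oxanorbornadiene to a furan.

Common to the acetyl(methyl)amino member and the 2-methoxyphenyl member is the bicyclic skeleton on the left-hand side: a six-carbon ring in which an oxygen atom bridges C3 and C8, with double bonds at C6-C7 and C2-C9 and a cyano group on C7. On the right-hand side of each reaction stand two separate molecules: furan, whose ring holds that oxygen atom with C3, C2, C9 and C8, and an alkyne built on C6 and C7. In both members C3-C7 breaks and C8-C6 breaks. No new bond joins atoms that are unconnected on the left-hand side. C3-C2 rises to a double bond. C9-C8 rises to a double bond. C2-C9 drops to a single bond. C6-C7 rises to a triple bond.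

The one group that is changed is the substituent on C6, an atom whose bonds change. In the acetyl(methyl)amino member a nitrogen atom stands on C6 and carries a methyl group and an acetyl group; in the 2-methoxyphenyl member a benzene ring stands on C6, with a methoxy group on the ring carbon next to the point of attachment. On the right-hand side that group remains on C6, now one end of the alkyne, with the cyano group on the other end, C7; the furan carries no part of it.

The structures of reactants and products were optimised once, in the gas phase, and both media use them; either member's reaction energy is a difference between the separate, relaxed molecules of the two sides: right-hand side less left-hand side; lower means further towards the negative; at 1.0 kcal/mol or less apart, two reaction energies are too close to call; the reaction energies compared are electronic ones, from the single level B3LYP-D3(BJ)/def2-SVP.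

For the reaction energy in the gas phase the calculation returns 16.1 kcal/mol for the acetyl(methyl)amino member and 13.8 kcal/mol for the 2-methoxyphenyl member; the two differ by 2.3 kcal/mol, with the 2-methoxyphenyl member the lower.

Taken in a conductor-like polarizable continuum model of toluene, the reaction energy is 16.6 kcal/mol in the acetyl(methyl)amino member's case and 13.8 kcal/mol in the 2-methoxyphenyl member's; the two differ by 2.8 kcal/mol, with the 2-methoxyphenyl member the lower.

The difference, the 2-methoxyphenyl member's reaction energy less the acetyl(methyl)amino member's, is what a formal exchange would cost or give: the 2-methoxyphenyl member's reaction forwards together with the acetyl(methyl)amino member's backwards.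

From the gas phase to the conductor-like model of toluene, +0.5 kcal/mol is the shift of the acetyl(methyl)amino member's reaction energy and 0.0 kcal/mol that of the 2-methoxyphenyl member's; that takes the difference from -2.3 kcal/mol to -2.8 kcal/mol: a change of 0.5 kcal/mol.

For 202 pairs from 157 reactions of the class, the median sizes are 0.6 kcal/mol for the shift of a reaction energy and 0.2 kcal/mol for the change of a difference; in eight pairs out of ten the change stays at 0.4 kcal/mol or less; ranking is possible in the gas phase for 108 pairs: in the conductor-like model of toluene the ranking comes out the same in 101, opposite in none, too close to call in 7; that count includes this pair.

In the case of one more pair from this class, carry the difference in the gas phase over unchanged; eight times out of ten the difference in the conductor-like model of toluene lies within 0.4 kcal/mol of that; the lower member stays the lower in 101 of 108 pairs that can be ranked; one reaction energy alone shifts by 0.6 kcal/mol in the median, at least double the 0.2 kcal/mol of a difference; agreement between the two settings is counted; the accuracy of the continuum model is a separate matter.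

This pair: a change of 0.5 kcal/mol in the difference, outside the 0.4 kcal/mol that covers eight pairs in ten; the 2-methoxyphenyl member stays the lower member, in the gas phase and in the conductor-like model of toluene.

How often such an estimate holds was counted on some computed cases of the class; for further cases it may hold less often.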